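`C[N:9]=[N+:2]=[N-:7].C[C:8]#[C:1]c1cccnc1`

Let us begin with what has to be made: two new bonds, N9-C1 and N7-C8. You can find both in the reaction as drawn, `C[N:9]=[N+:2]=[N-:7].C[C:8]#[C:1]c1cccnc1>>C[n:9]1[n:2][n:7][c:8](C)[c:1]1-c1cccnc1`.

As drawn, from left to right, this step is a 1,3-dipolar cycloaddition of an azide to an alkyne.

Now read the labels, atom by atom, as you would at the board. The azide is a chain of three nitrogens. N9 carries the methyl group, N2 is the central nitrogen with the formal plus charge, and N7 is the terminal nitrogen with the formal minus charge. The other partner has two carbons joined by a triple bond, C1-C8. C8 carries a methyl group, and C1 carries the pyridine ring. No bond has to break outright: every atom keeps the neighbours it has in the drawing and gains what the new bonds bring.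

Now look at the product. It holds a five-membered ring, and you can walk around it by label: N9, N2, N7, C8, C1, and back to N9. N9 is joined to C1, so the nitrogen with the methyl group ends up next to the carbon with the pyridine ring. N7 is joined to C8, so the terminal nitrogen ends up next to the carbon with the other methyl group. The pyridine ring itself stays as drawn on both sides of the arrow.

That settles the structures, and you now need the conventions for the path. Throughout, barriers are counted from the complex of the two partners; unless something else is named they are given in electronic energy, in the gas phase, at B3LYP-D3(BJ)/def2-SVP. In the same way, charges are IAO charges and bond orders are Wiberg bond orders in the IAO basis.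

Keep your eye on two pairs of atoms, N9 with C1 and N7 with C8. 3% into the stretch of the path in which the bonds change, the electronic energy at B3LYP-D3(BJ)/def2-SVP in the gas phase stands at 15.8 kcal/mol above the complex of the two partners; N9-C1 is 2.47 Å long (bond order 0.07), N7-C8 is 2.47 Å long (0.08).

Where does the transition state lie? The transition state lies at 29% of the stretch of the path in which the bonds change.

And judged by bond order, is this transition state early or late? The two forming bonds have made 22% of their change in bond order at the transition state, on average: by that measure (under 40% early, over 60% late) it is early; where it lies on the way, in per cent of the stretch, is another measure. The path has a single stage.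

How high is the climb for this step? The calculation gives a barrier in electronic energy above the complex of the two partners at B3LYP-D3(BJ)/def2-SVP in the gas phase that comes to 21.9 kcal/mol. Beside it stands a barrier in electronic energy above the complex of the two partners at ωB97M-V/def2-TZVP//B3LYP-D3(BJ)/def2-SVP in the gas phase that comes to 25.6 kcal/mol.

Return now to the same atoms, N9 with C1 and N7 with C8, at the saddle point itself. 29% into the stretch of the path in which the bonds change, the electronic energy at B3LYP-D3(BJ)/def2-SVP in the gas phase stands at 21.9 kcal/mol above the complex of the two partners; N9-C1 is 2.24 Å long (bond order 0.25), N7-C8 is 2.14 Å long (0.31). At 29% of that stretch the path is not yet at its end: the energy there lies 86.3 kcal/mol above the minimum at the product end of the path. The step as a whole has a reaction energy in electronic energy between the minima at the two ends of the path at B3LYP-D3(BJ)/def2-SVP in the gas phase that comes to -64.4 kcal/mol.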